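`C[n:5]1[n:6][n:2][c:4](-c2ccccc2-c2ccccc2)[n:7]1>>C[N-:5][N+:7]#[C:4]c1ccccc1-c1ccccc1.[N:6]#[N:2]`

`C[n:5]1[n:6][n:2][c:4](-c2ccccc2[N+](=O)[O-])[n:7]1>>C[N-:5][N+:7]#[C:4]c1ccccc1[N+](=O)[O-].[N:6]#[N:2]`

The two reactions drawn here belong to one class: read from left to right, each is a loss of dinitrogen from a 2-substituted tetrazole to a nitrile imine.

The core is the same in the phenyl member and the nitro member: a five-membered tetrazole ring of four nitrogens and one carbon, with a methyl group on N5 and a benzene ring on C4. Going round the ring from C4, the atoms run N2, N6, N5, N7 and back to C4. In both members two ring bonds break, C4-N2 and N5-N6. No new connection between atoms appears in the drawing. N2 and N6 stay bonded to each other and leave as dinitrogen. What remains is an open chain: the methyl group on N5, then N7, then C4, which still holds its benzene ring. In this product as drawn, N5 carries a negative formal charge, N7 carries a positive one, and a triple bond joins N7 to C4.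

The one change between the members sits on the benzene ring, at the carbon right beside the ring carbon attached to C4. The phenyl member has a phenyl group at that position, and the nitro member has a nitro group. This group stands further off from the reacting atoms: its ring carbon lies two bonds from C4. Each member's open-chain product keeps its group at that same position, and each reaction gives dinitrogen as the second product.

Both kinds of energy are asked on one set of geometries, optimised at B3LYP-D3(BJ)/def2-SVP, with the harmonic frequencies from there; both members' barriers are counted from the reactant at its lowest located minimum; no lower barrier is named where the two lie within 1.0 kcal/mol; the level and the medium stay the same throughout: B3LYP-D3(BJ)/def2-SVP, in the gas phase; a free energy here means 298.15 K and an ideal gas at 1 atm for every molecule.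

In electronic energy one finds a barrier of 41.6 kcal/mol for the phenyl member and of 42.7 kcal/mol for the nitro member; between the two lies a gap of 1.1 kcal/mol, the phenyl member being the lower.

The phenyl member's barrier stands at 36.9 kcal/mol and the nitro member's at 38.0 kcal/mol in free energy; the phenyl member's is the lower by 1.1 kcal/mol.

With the change of the kind of energy the phenyl member's barrier moves by -4.7 kcal/mol and the nitro member's by -4.7 kcal/mol; the gap, the nitro member's barrier less the phenyl member's, stays at +1.1 kcal/mol: no move, to the tenth.

Taking the counted pairs of the class together, 46 pairs of 46 reactions, 4.7 kcal/mol is the median size of a barrier's move and 0.2 kcal/mol that of a gap's; eight of ten gaps move by 0.6 kcal/mol or less; 30 of the pairs have a gap that is called in electronic energy: in free energy the order is kept in 25 of these, turned round in none and too close to call in 5; this pair is among those counted.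

As for a further pair of this class, the gap in electronic energy carries over to free energy as it is, within 0.6 kcal/mol in eight cases of ten; a barrier by itself moves by 4.7 kcal/mol in the median, at least twice as far as a gap (0.2 kcal/mol); these numbers leave aside how near the harmonic treatment comes to the truth.

With 0.0 kcal/mol, the move of this pair's gap lies within the 0.6 kcal/mol that eight of ten keep; the pair's order holds: the phenyl member has the lower barrier in electronic energy and in free energy.

How often such an estimate holds was counted on some computed cases of the class; for further cases it may hold less often.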